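The diene `C/[CH:8]=[CH:4]/[CH:3]=[CH:9]/CO` carries a methyl group on C8 and a hydroxymethyl group on C9, its two ends, while the inner carbons C4 and C3 bear hydrogen alone. In `NC(=O)[CH:1]=[CH2:7]` a carbamoyl group sits on C1, and C7 is a methylene end. The product drawn is `C[C@@H:8]1[CH:4]=[CH:3][C@H:9](CO)[C@@H:1](C(N)=O)[CH2:7]1`. Two bonds form, C8-C7 and C9-C1, and a six-membered ring closes. C4-C3 rises to a double bond, C8-C4 drops to a single bond, C3-C9 drops to a single bond and C7-C1 drops to a single bond. As drawn, from left to right, this step is a Diels-Alder reaction. The saddle point discussed in this case is exo, with the carbamoyl group as the reference group.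

How high does this saddle point stand above the two molecules, and how many different numbers can honestly be quoted for that one height? A starting convention has to be named. The setting, unless another is named: electronic energy, ωB97M-V/def2-TZVP//B3LYP-D3(BJ)/def2-SVP, the gas phase, with a barrier measured from the separated molecules. In that setting the calculation finds a barrier that comes to 15.9 kcal/mol above the separated molecules, in electronic energy at ωB97M-V/def2-TZVP//B3LYP-D3(BJ)/def2-SVP in the gas phase.

What happens as one kind of energy replaces the next? Zero-point energy comes in first, and the step then shows a barrier that comes to 18.4 kcal/mol above the separated molecules, in electronic energy with zero-point energy at ωB97M-V/def2-TZVP//B3LYP-D3(BJ)/def2-SVP in the gas phase. The enthalpy of activation is the difference in enthalpy between the transition state and the separated reactants at a given temperature. For this step the computed value is a barrier that comes to 17.1 kcal/mol above the separated molecules, in enthalpy at ωB97M-V/def2-TZVP//B3LYP-D3(BJ)/def2-SVP in the gas phase. Passing to free energy, the saddle point stands at a barrier that comes to 32.6 kcal/mol above the separated molecules, in free energy (harmonic, 1 atm) at ωB97M-V/def2-TZVP//B3LYP-D3(BJ)/def2-SVP in the gas phase. Treating the low modes differently brings a barrier that comes to 32.9 kcal/mol above the separated molecules, in free energy (low modes after Grimme, 1 atm) at ωB97M-V/def2-TZVP//B3LYP-D3(BJ)/def2-SVP in the gas phase. The standard state is the remaining choice, and changing it brings a barrier that comes to 30.7 kcal/mol above the separated molecules, in free energy (harmonic, 1 M) at ωB97M-V/def2-TZVP//B3LYP-D3(BJ)/def2-SVP in the gas phase. With the low modes after Grimme, the same change brings a barrier that comes to 31.1 kcal/mol above the separated molecules, in free energy (low modes after Grimme, 1 M) at ωB97M-V/def2-TZVP//B3LYP-D3(BJ)/def2-SVP in the gas phase.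

What if the geometries stay and the level varies? Across the levels examined, the barrier in electronic energy above the separated molecules in the gas phase, always with the saddle point and the minima on both sides as optimised at B3LYP-D3(BJ)/def2-SVP, comes to 8.1 kcal/mol at B3LYP-D3(BJ)/def2-SVP, 19.2 kcal/mol at B3LYP/6-31G(d), 7.7 kcal/mol at B3LYP-D3(BJ)/6-31G(d), 10.0 kcal/mol at PBE0-D3(BJ)/def2-TZVP and 15.9 kcal/mol at ωB97M-V/def2-TZVP. Set beside the geometry's own level, going from B3LYP-D3(BJ)/def2-SVP to B3LYP/6-31G(d)//B3LYP-D3(BJ)/def2-SVP, in electronic energy in the gas phase, raises the barrier, counted from the separated molecules, by 11.1 kcal/mol. In the same comparison, going from B3LYP-D3(BJ)/def2-SVP to B3LYP-D3(BJ)/6-31G(d)//B3LYP-D3(BJ)/def2-SVP, in electronic energy in the gas phase, moves the barrier, counted from the separated molecules, by 0.4 kcal/mol: the two values count as about the same. Lastly, going from B3LYP-D3(BJ)/def2-SVP to PBE0-D3(BJ)/def2-TZVP//B3LYP-D3(BJ)/def2-SVP, in electronic energy in the gas phase, raises the barrier, counted from the separated molecules, by 1.9 kcal/mol.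

Where does the step lead? The path has a reaction energy that comes to -32.8 kcal/mol between the minima at the two ends of the path, in electronic energy at B3LYP-D3(BJ)/def2-SVP in the gas phase. The step shows a reaction energy that comes to -36.4 kcal/mol between the minima at the two ends of the path, in electronic energy at ωB97M-V/def2-TZVP//B3LYP-D3(BJ)/def2-SVP in the gas phase.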